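Start with the groups at the reacting atoms, and keep the reaction in front of you: `N#Cc1ccc([C@@H:7]2[CH:6]=[CH:9][CH2:5][C:3](=O)[O:1]2)cc1>>N#Cc1ccc(/[CH:7]=[CH:6]/[CH:9]=[CH2:5])cc1.O=[C:3]=[O:1]`. The step drawn here, read from left to right, is a retro-hetero-Diels-Alder loss of carbon dioxide from a 3,6-dihydro-2-pyranone to a diene.

What does the reactant hold? You have a six-membered ring of five carbons and one oxygen: C7, C6, C9, C5, C3 and O1, in that sequence around the ring. What sits on C7? One hydrogen and a phenyl ring that carries a cyano group para to C7, and C7 is the one stereocentre of the molecule, drawn as a single enantiomer. Next to it, C6 and C9 each bear one hydrogen and are joined by the ring's double bond. C5 is a methylene group between C9 and C3. C3 is the carbonyl carbon of the ester group, and O1 is the ring oxygen of that ester, bonded to both C3 and C7.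

Which bonds must change? Two single bonds of the ring break: C5-C3 and C7-O1. That opens the ring in two places and releases C3 and O1 as carbon dioxide, with the carbonyl oxygen still on C3, while O1-C3 rises to a double bond. The four carbons left behind make the diene. C6-C7 rises to a double bond, drawn trans, C5-C9 rises to a double bond, and C9-C6 drops to a single bond. C7 now bears the cyanophenyl ring and one hydrogen, and C5 is a terminal methylene end.

On geometries from B3LYP-D3(BJ)/def2-SVP throughout: electronic energies in the gas phase, with barriers from the reactant at its lowest located minimum. The barrier of this step: 40.6 kcal/mol at M06-2X/def2-TZVP; 39.5 kcal/mol at ωB97M-V/def2-TZVP; the move, -1.1 kcal/mol. For that change the class's median is -1.4 kcal/mol over 476 steps computed alike; eight of ten lie between -1.8 kcal/mol and -0.9 kcal/mol; this step lies inside that span. For a next step of this class computed alike: add the class's median to the barrier at M06-2X/def2-TZVP and allow for 0.5 kcal/mol: so near the sum came to the barrier at ωB97M-V/def2-TZVP in eight of ten or more of these steps. This step's own sum, 39.2 kcal/mol, misses its barrier at ωB97M-V/def2-TZVP by 0.3 kcal/mol: within the allowance.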